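Let us put both molecules on the board and read them as drawn. The alkene is `C[C:2](C)=[CH2:1]`: C2 carries two methyl groups, and C1 is an unsubstituted methylene end. Its partner is `[H]/N=[CH:8]/[NH2:3]`: C8 sits between two nitrogens, doubly bonded to one and singly bonded to N3, and it carries H8, while N3 carries H3 and a further hydrogen. The products are `C[CH:2](C)[CH3:1]` and `N=[C:8]=[NH:3]`. So two hydrogens cross over. C1-H8 forms and C2-H3 forms, C8-H8 breaks and N3-H3 breaks. N3-C8 rises to a double bond and C2-C1 drops to a single bond. The reacting atoms C1, C2, H3, N3, C8 and H8 close a ring of six atoms at the transition state.

What would somebody say who has only these drawings? The forecaster reasoned that two migrating hydrogens in one ring should cost energy. It thought that the hydrogen on carbon should be the more hydridic one and the hydrogen on nitrogen the more protic one. The forecaster argued that each of them would land on the end of the alkene that suits it badly, and that this mismatch should push the barrier up. On the sequence, the forecaster judged the bond from C8 to its hydrogen to be the weaker of the two breaking bonds. It reasoned that this cleavage would build up the cumulene, so H8 should move off while H3 still waits. The forecaster pictured both hydrogens travelling in one continuous motion, and expected a single stage with no intermediate. It also expected a central transition state.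

Now we walk the path, and we fix our conventions as we go: what follows is electronic energy at B3LYP-D3(BJ)/def2-SVP in the gas phase wherever nothing else is named, with each barrier counted from the complex of the two partners, and the bond orders are of Wiberg's kind, in the IAO basis. We look at the reactant end, where the question is how close the two hydrogens stand to their new carbons: at 3% of the stretch of the path in which the bonds change the electronic energy at B3LYP-D3(BJ)/def2-SVP in the gas phase is 23.8 kcal/mol above the complex of the two partners, with C1-H8 at 1.73 Å (bond order 0.08), C2-H3 at 1.88 Å (0.05), C8-H8 at 1.09 Å (0.85), N3-H3 at 1.02 Å (0.86).

Next we ask where the top of the path is. The transition state lies at 42% of the stretch of the path in which the bonds change. The height there comes out as a barrier of 53.7 kcal/mol in electronic energy above the complex of the two partners at B3LYP-D3(BJ)/def2-SVP in the gas phase. A single-point energy on the same geometry gives a barrier of 64.4 kcal/mol in electronic energy above the complex of the two partners at ωB97M-V/def2-TZVP//B3LYP-D3(BJ)/def2-SVP in the gas phase. On the height, then: the blind forecast of 38.0 kcal/mol for the barrier in electronic energy above the complex of the two partners at B3LYP-D3(BJ)/def2-SVP in the gas phase came out 15.7 kcal/mol too low.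

Beyond the top, what do the four bonds to hydrogen look like? We take a point on the product side: at 52% of the stretch of the path in which the bonds change the electronic energy at B3LYP-D3(BJ)/def2-SVP in the gas phase is 46.8 kcal/mol above the complex of the two partners, with C1-H8 at 1.19 Å (bond order 0.74), C2-H3 at 1.20 Å (0.65), C8-H8 at 1.56 Å (0.21), N3-H3 at 1.46 Å (0.25).

Where along the stretch does each hydrogen change hands? For H8, C8-H8 reaches half of its change at 39% of the stretch of the path in which the bonds change, and C1-H8 reaches half of its change at 39% of that stretch. For H3, N3-H3 reaches half of its change at 44% of that stretch, and C2-H3 reaches half of its change at 45% of that stretch. The blind forecast that C8-H8 would change before C2-H3 along the path has the numbers leaning its way: they put C8-H8 ahead, though not by enough on every measure for a firm call.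

As for the location of the top among the bond changes, the forecast that the transition state would be central holds: judged by how far the bond changes have come, the transition state is central. That leaves the shape of the whole path: the forecast that the path would run in one stage holds: along the path the bonds change in one stage.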